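What the forecaster had: the structures, the bonds that change, the level, the medium and the question asked. What it lacked: every number of the calculation. The step on the page is `C[B:7](C)[CH3:9].FC(F)[C:6](=[O:1])[OH:4]>>[CH4:9].C[B:7](C)[O:1][C:6](C(F)F)=[O:4]`. The step drawn here, read from left to right, is a protonolysis of a carbon-boron bond by a carboxylic acid through a six-membered ring. Partner A is `C[B:7](C)[CH3:9]`, which bears B7 and C9, and partner B is `[O:1]=[C:6]([OH:4])C(F)F`, which bears O1, O4, C6 and H4.

Reading the drawing: B7 carries three methyl groups, and C9 is one of them. C6 is the carboxyl carbon and bears the difluoromethyl group. On the acid side O1 is the doubly bonded oxygen and O4 carries H4. Two bonds must form, B7-O1 and C9-H4, and two must break, B7-C9 and H4-O4. In the drawn product O1 sits on boron and O4 is the doubly bonded oxygen, so C6-O1 drops to a single bond and O4-C6 rises to a double bond.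

The forecaster pictured O1 reaching for the empty orbital on B7 in one motion with H4 passing from O4 to C9. It reasoned that the two methyl groups left on boron would keep B7 only moderately Lewis acidic. It expected a partly formed boron-oxygen bond at the transition state, still stretched beyond its length in the product. The forecaster reasoned that the difluoromethyl group would make H4 more acidic and ease the stretching of H4-O4. It expected that bond to be stretched and still unbroken at the transition state. The forecaster reasoned that proton transfer to the unactivated carbon C9 would be costly, so that a barrier should remain despite the stronger acid. The forecaster concluded that the making and breaking of bonds would be evenly advanced, which should make the transition state central.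

Geometry now, with the boron-oxygen contact. The product end of the path has B7-O1 at 1.40 Å at the product end of the path, and the optimised saddle point has B7-O1 at 1.58 Å at the transition state. The forecast of 1.62 Å for B7-O1 was 0.04 Å too long, which counts as a hit. The acid's own bond to its proton opens with H4-O4 at 0.98 Å at the reactant end of the path, and the saddle point then has H4-O4 at 1.26 Å at the transition state. The forecast of 1.20 Å for H4-O4 was 0.06 Å too short, which counts as a hit. The carbon-boron bond shows B7-C9 at 1.60 Å at the reactant end of the path and B7-C9 at 1.82 Å at the transition state. The new carbon-hydrogen bond shows C9-H4 at 1.36 Å and C9-H4 at 1.10 Å at the product end of the path.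

On to how far each bond has come. The charges are IAO charges and the bond orders are of Wiberg's kind, in the IAO basis, at B3LYP-D3(BJ)/def2-SVP. Across the ring, the bond order of C9-H4 at the transition state, 0.36, is smaller than that of B7-O1, 0.70, and the bond order of B7-C9 at the transition state, 0.64, is larger than that of H4-O4, 0.40. Inside the carboxyl group the calculation has O4-C6 with a bond order of 1.47 at the transition state and C6-O1 with a bond order of 1.41. B7-O1 has covered 59% of the way to its product bond order, and H4-O4 has covered 51% of the way to its product bond order. B7-C9 has covered 36% of the way to its product bond order, and C9-H4 has covered 35% of the way to its product bond order. At the transition state, B7-O1 is further along than C9-H4, and B7-C9 and C9-H4 are about equally far along at the transition state. The four forming and breaking bonds have made 45% of their change in bond order on average at the transition state. The blind forecast that the transition state would be central holds: this is a central transition state.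

Charge flow between the partners: partner A has taken up 0.13 e of charge at the transition state, and partner B has given up 0.13 e of charge at the transition state. For the frontier orbitals, the gap from the HOMO of partner A to the LUMO of partner B at B3LYP-D3(BJ)/def2-SVP, 7.4 eV, is smaller than the gap from the HOMO of partner B to the LUMO of partner A at B3LYP-D3(BJ)/def2-SVP, 8.0 eV.

Now the energy. Energies are given in electronic energy at PBE0-D3(BJ)/def2-SVP//B3LYP-D3(BJ)/def2-SVP in the gas phase, unless something else is named, and a barrier is counted from the complex of the two partners. Getting both partners into their saddle-point shapes has a price: the electronic distortion energy of partner A at B3LYP-D3(BJ)/def2-SVP in the gas phase, 39.1 kcal/mol, is larger than that of partner B, 32.8 kcal/mol. Against that stands an electronic interaction energy of -67.1 kcal/mol between the two distorted partners at the transition state at B3LYP-D3(BJ)/def2-SVP in the gas phase. The step as a whole has a reaction energy in electronic energy between the minima at the two ends of the path at PBE0-D3(BJ)/def2-SVP//B3LYP-D3(BJ)/def2-SVP in the gas phase that comes to -23.7 kcal/mol. The climb comes in two countings, and one of them is a barrier of 4.7 kcal/mol in electronic energy above the separated molecules at B3LYP-D3(BJ)/def2-SVP in the gas phase. The other count of the climb is a barrier of 8.6 kcal/mol in electronic energy above the complex of the two partners at PBE0-D3(BJ)/def2-SVP//B3LYP-D3(BJ)/def2-SVP in the gas phase. The blind forecast of 22.0 kcal/mol for the barrier in electronic energy above the complex of the two partners at PBE0-D3(BJ)/def2-SVP//B3LYP-D3(BJ)/def2-SVP in the gas phase was 13.4 kcal/mol too high.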